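Bonds first: which ones have to be made and which lost in `[cH:6]1[cH:8][n:10][n:2][cH:11][n:3]1.CN(C)C(=O)[C:7](C)=[CH2:1]>>CN(C)C(=O)[C@:7]1(C)[C@@H:8]2[CH:6]=[N:3][C@@H:11]([N:2]=[N:10]2)[CH2:1]1`?

As drawn, from left to right, this step is a Diels-Alder reaction of an azine with an alkene. Two bonds form, C8-C7 and C11-C1, and none breaks; every other change is a change of bond order. C7-C1 drops to a single bond. N10-N2 rises to a double bond, and C6-N3 rises to a double bond. Around the ring, C8-N10, N2-C11, C6-C8 and C11-N3 each drop to a single bond.

The azine `[cH:6]1[cH:8][n:10][n:2][cH:11][n:3]1` is a six-membered ring of three carbons, C6, C8 and C11, and three nitrogens, N2, N3 and N10, with N2 and N10 adjacent. C8 carries one hydrogen and stands between C6 and N10; C11 carries one hydrogen and stands between N2 and N3. The alkene `[CH2:1]=[C:7](C)C(=O)N(C)C` has a methylene end, C1, and at its other end C7, which carries a methyl group and the dimethylamide group. The product `CN(C)C(=O)[C@@:7]1(C)[CH2:1][C@H:11]2[N:3]=[CH:6][C@@H:8]1[N:10]=[N:2]2` is bicyclic: C8 and C11 are its bridgeheads, linked by three two-atom bridges, C7-C1, N10-N2 and C6-N3.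

Electronic energies in the gas phase are used throughout; a reaction energy is the difference between the separate, relaxed molecules of the two sides; one set of geometries, optimised at B3LYP-D3(BJ)/def2-SVP, serves both levels. The reaction energy of this step is -15.2 kcal/mol at M06-2X/def2-TZVP, -18.0 kcal/mol at ωB97M-V/def2-TZVP; the shift is -2.8 kcal/mol. For this class (586 counted steps), the same change of level shifts the reaction energy by -3.1 kcal/mol in the median, by -3.7 kcal/mol to -2.6 kcal/mol in eight of ten; this step is among those counted and lies inside that span. With a further step of this class in hand, take 3.1 kcal/mol off its reaction energy at M06-2X/def2-TZVP to estimate the one at ωB97M-V/def2-TZVP, usually to within 0.6 kcal/mol (how far that span reaches from its median); it is the shift's spread that the margin measures: how near either level comes to the true value is another matter. This step by the rule: -15.2 kcal/mol less 3.1 kcal/mol comes to -18.3 kcal/mol, against -18.0 kcal/mol at ωB97M-V/def2-TZVP; the difference, 0.3 kcal/mol, is inside the margin.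

How often such an estimate holds was counted on some computed cases of the class; for further cases it may hold less often.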